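I take the step as drawn: `C(Oc1c(c2c(C[C@@H]3C(C)(C)Oc4c(c(c(c(c4Cl)C)Cl)OC)[C@H]32)c(O)[c:4]1)C=O)[CH:9]=[CH2:2]>>Oc1c2C[C@@H]3C(C)(Oc4c(c(c(c(OC)c4[C@H]3c2c(c2OC[C@@H:9]([c:4]12)[CH2:2])C=O)Cl)C)Cl)C`. One bond has to form: C9-C4. No bond has to break. C2-C9 is a double bond in the reactant, and it falls to a single bond in the product. The drawing shows a closure of a five-membered ring by an aryl radical on an allyl group.

Now the neighbours. C4 is a ring carbon with no hydrogen and with an unpaired electron. One ring neighbour of C4 bears the hydroxyl group. The other ring neighbour bears the oxygen of the allyl ether, and a methylene group links that oxygen to C9. The aldehyde group sits on the next ring carbon beyond the one with the ether oxygen. C9 carries one hydrogen and is bonded to C2. C2 is the terminal methylene carbon, and in the product it holds the unpaired electron.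

I have two questions. How far apart are C9 and C4 at the saddle point? And how much has C2-C9 stretched there?

I take the forming bond now. The transition state has C9-C4 of length 2.35 Å at the saddle, and the product has C9-C4 measuring 1.51 Å at the path's end. I turn to the alkene bond. The reactant shows C2-C9 of length 1.32 Å at the path's reactant end, the transition state a C2-C9 distance of 1.34 Å in the transition structure and the product a C2-C9 distance of 1.48 Å at the end of the path.

Next I need the energies: gas-phase free energy (Grimme's treatment of low modes, at 298 K and 1 atm) is meant, counted from the reactant-side minimum. Both energies and geometries rest on the neural network potential OrbMol v2.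

How high is the climb? The step has a 1.7 kcal/mol barrier. Where does the step finish? The computation finds a reaction energy of -35.3 kcal/mol, from one end of the path to the other. One starting conformer lies behind the barrier. The potential was trained to match ωB97M-V in def2-TZVPD.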